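What does the barrier of the step `Fc1c(F)c(F)c([C:2]#[N+:5][CH2-:4])c(F)c1F.CN(C)[C:8]#[N:1]>>CN(C)[C:8]1=[N:1][CH2:4][N:5]=[C:2]1c1c(F)c(F)c(F)c(F)c1F` come to in two kinds of calculation, and what does that say for a next step of its class?

Of bonds to be broken the drawing has none, and the two to be made are C2-C8 and C4-N1, each joining one molecule to the other. The step drawn here, read from left to right, is a 1,3-dipolar cycloaddition of a nitrile ylide to a cyano group.

In the ylide `[CH2-:4][N+:5]#[C:2]c1c(F)c(F)c(F)c(F)c1F`, N5 carries the formal positive charge and is joined to both carbons that react: by a triple bond to C2 and by a single bond to C4. C4 is a methylene end with the formal negative charge, and C2 bears a pentafluorophenyl ring. The partner `CN(C)[C:8]#[N:1]` has its cyano group in C8 and N1, joined by a triple bond; C8 bears a dimethylamino group. C2-C8 links the ring-bearing carbon of the ylide to the cyano carbon, and C4-N1 links the methylene end to the cyano nitrogen.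

What is new in the product `CN(C)[C:8]1=[N:1][CH2:4][N:5]=[C:2]1c1c(F)c(F)c(F)c(F)c1F` is a five-membered ring of three carbons and two nitrogens, and the product carries no formal charge. C4 now stands as a methylene between N1 and N5. C2 bears the pentafluorophenyl ring and a double bond to N5. C8-N1 drops to a double bond, and C8 bears the dimethylamino group beside its new bond to C2.

Gas phase, electronic energies, barriers from the separated molecules; the geometries come from B3LYP-D3(BJ)/def2-SVP. Between B3LYP/def2-SVP and B3LYP-D3(BJ)/def2-SVP this step's barrier moves by -7.0 kcal/mol: from 12.4 kcal/mol to 5.4 kcal/mol. The median move among 34 steps of its class computed alike is -6.2 kcal/mol; between -8.2 kcal/mol and -5.1 kcal/mol fall eight of ten moves: this step lies inside that span. A next step of this class computed alike: its barrier at B3LYP/def2-SVP plus the class's median, give or take 2.0 kcal/mol, is what to expect at B3LYP-D3(BJ)/def2-SVP: it held in eight of ten or more of these steps. Left as it stands, this step's 12.4 kcal/mol at B3LYP/def2-SVP lies 7.0 kcal/mol from its barrier at B3LYP-D3(BJ)/def2-SVP; the median puts the sum at 6.2 kcal/mol, a distance of 0.8 kcal/mol: within the allowance. This step is one of the 34 steps counted.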